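What the forecaster had in front of it: the two structures, the bonds that change, the level of theory and the medium. What it lacked: every number of the calculation. The step as drawn: `CC(C)S(=O)(=O)[N:1]=[S@@:9](C)[CH2:4][C:2](C)=[CH2:8]>>CC(C)S(=O)(=O)[N:1]([CH2:8][C:2](C)=[CH2:4])[S:9]C`. The step drawn here, read from left to right, is a [2,3] rearrangement of an allyl sulfilimine to an N-allyl sulfenamide.

Reading the left side by labels. N1 carries the sulfonyl group, whose sulfur bears an isopropyl group, and N1 is drawn double to S9. S9 bears a methyl group and the methylene carbon C4. C4 is joined to C2, and C2 bears a methyl group and a double bond to the methylene end C8. Now the right side. N1 holds three substituents: the sulfonyl group, S9 and C8. S9 keeps its methyl group and has lost its link to C4. So C8-N1 forms and C4-S9 breaks. Along the carbon chain, C2-C4 rises to a double bond and C8-C2 drops to a single bond. The sulfur-nitrogen link stays, now drawn single. The three-carbon unit has changed ends: it hung from sulfur by C4, and it hangs from nitrogen by C8.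

Next, the reasoning from those structures alone. The forecaster reasoned that the step would trade a weak carbon-sulfur bond and an ylide-like sulfur-nitrogen linkage for a strong carbon-nitrogen bond and an ordinary sulfur-nitrogen single bond. It concluded that the step should be strongly downhill. The forecaster inferred that the transition state should then be early. The forecaster argued that the sulfonyl group on N1 would spread out the nitrogen lone pair and lower its nucleophilicity. That should keep the barrier from being very low. It thought that the methyl group on C2 would make the alkene richer in electrons at C8. It assumed that a free-energy barrier would also carry the cost of organising the ring. It guessed one value for the barrier and one length each for C4-S9 and C8-N1 at the transition state.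

Now the calculation. Unless the sentence names something else, read every energy as free energy (low modes after Grimme, 1 M) at ωB97M-V/def2-TZVP on geometries from B3LYP-D3(BJ)/def2-SVP in the gas phase and every barrier as measured from the reactant at its lowest located minimum. The transition state between the two structures has a single imaginary frequency of 243i cm-1. The climb to it comes out as a 22.8 kcal/mol barrier at ωB97M-V/def2-TZVP//B3LYP-D3(BJ)/def2-SVP in the gas phase, in free energy (low modes after Grimme, 1 M), above the reactant at its lowest located minimum. The blind forecast of 22.0 kcal/mol for the barrier in free energy (low modes after Grimme, 1 M) above the reactant at its lowest located minimum at ωB97M-V/def2-TZVP//B3LYP-D3(BJ)/def2-SVP in the gas phase lies 0.8 kcal/mol under the calculated value and counts as a hit. The step as a whole comes with a reaction energy of -16.6 kcal/mol at ωB97M-V/def2-TZVP//B3LYP-D3(BJ)/def2-SVP in the gas phase, in free energy (low modes after Grimme, 1 M), between the reactant and the product, each at its lowest located minimum.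

On to the geometry, starting with the breaking bond. The optimised structures have a C4-S9 distance of 1.91 Å at the reactant end of the path and a C4-S9 distance of 2.38 Å at the transition state. The forecast of 2.35 Å for C4-S9 is 0.03 Å shorter than the calculated value and counts as a hit. Then the new bond: the transition state has a C8-N1 distance of 2.40 Å, on the way to a C8-N1 distance of 1.48 Å at the product end of the path. The blind forecast of 2.15 Å for C8-N1 at the transition state is 0.25 Å shorter than the calculated value.

How far have the bonds come at that point? By bond order is meant the Wiberg bond order in the IAO basis, by charge the IAO charge, at B3LYP-D3(BJ)/def2-SVP. The two bonds that form and break stand at a C8-N1 bond order of 0.23 at the transition state and a C4-S9 bond order of 0.42. In the carbon chain the transition state has a C2-C4 bond order of 1.36 and a C8-C2 bond order of 1.56. C8-N1 has made 23% of its change in bond order, and C4-S9 has made 47% of its change in bond order. At the transition state, C8-N1 is less advanced than C4-S9. Along the path the bonds change in one stage, and along the path C4-S9 changes before C8-N1.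

What does the motion across the transition state look like? C8-N1 makes up 52% of the stretching of the two forming and breaking bonds in the imaginary mode, and C4-S9 makes up 48% of the stretching of the two forming and breaking bonds in the imaginary mode.

Charges next, each atom at both points. Sulfur has a charge of 0.87 e on S9 at the reactant end of the path and a charge of 0.60 e on S9 at the transition state. Nitrogen has a charge of -0.96 e on N1 at the reactant end of the path and a charge of -0.85 e on N1 at the transition state. The methylene carbon leaving sulfur has a charge of -0.36 e on C4 at the reactant end of the path and a charge of -0.28 e on C4 at the transition state. The methylene end meeting nitrogen has a charge of -0.30 e on C8 at the reactant end of the path and a charge of -0.22 e on C8 at the transition state.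

One number for both bonds: the two forming and breaking bonds have made 35% of their change in bond order on average. As for the place of the transition state on the path, the blind forecast that the transition state would be early holds: the transition state is early.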